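Question: which bonds change between the labelled atoms in `CC(C)C[C:3]([C-:7](C#N)[N+:1](C)=[CH2:6])=[O:9]>>CC(C)C[C:3]1=[C:7](C#N)[N:1](C)[CH2:6][O:9]1`, and what margin belongs on the barrier of a further step of this class?

As drawn, from left to right, this step is a ring closure of an acyl azomethine ylide to a 4-oxazoline.

C7 carries the cyano group and stands between C3 and N1. C3 is the carbonyl carbon: it is double-bonded to O9 and bears an isobutyl group. N1 bears a methyl group and is double-bonded to C6, a methylene end. The reactant is an open chain with two formal charges on neighbouring atoms, minus on C7 and plus on N1. The one bond that forms is C6-O9, which joins the methylene carbon to the carbonyl oxygen. C3-O9 drops to a single bond, N1-C6 drops to a single bond, and C7-C3 rises to a double bond. The product is a five-membered ring of O9, C3, C7, N1 and C6. It carries no formal charges: N1 has three single bonds, to the methyl carbon, C7 and C6, and O9 has two, to C3 and C6.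

The zero of every barrier is the reactant at its lowest located minimum; barriers are told in electronic energy, at B3LYP-D3(BJ)/def2-SVP; nothing was optimised in a solvent model: the gas-phase geometries are kept, and the energy in such a model is computed on them as they are. In the gas phase this step's barrier is 9.2 kcal/mol; in a conductor-like polarizable continuum model of acetonitrile it is 9.8 kcal/mol; that makes a shift of +0.6 kcal/mol. With 43 steps of this class counted, the median shift of the barrier is +1.2 kcal/mol; eight of ten lie between +0.4 kcal/mol and +2.0 kcal/mol; this step is one of the counted; it lies within that span. Where a further step of this class comes in, the class's rule gives that step's barrier in the conductor-like model of acetonitrile as the one in the gas phase plus 1.2 kcal/mol, in most cases within 0.8 kcal/mol, the farthest that the span runs from its median; the margin speaks of the shift alone and leaves open whether the continuum model is right; more than half of the median shift is margin here (0.8 kcal/mol of 1.2 kcal/mol): the direction carries to a further step, the size much less so. For the step at hand, 9.2 kcal/mol plus 1.2 kcal/mol gives 10.4 kcal/mol; the barrier computed in the conductor-like model of acetonitrile is 9.8 kcal/mol, so that 0.6 kcal/mol lies between the two, inside the margin; with nothing added the gap would be the same, 0.6 kcal/mol.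

How often such an estimate holds was counted on some computed cases of the class; for further cases it may hold less often.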